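Look for the bonds that have to be made and broken in this step: `N1(C(=O)[C@H](CCCN/C(=N/[H])N)[C@H]1[C@@]([NH2+:2]CCC)([O-:10])OCC(F)(F)F)S(=O)(c1ccc(-c2ccccc2)cc1)=O.[c:8]1(=[O:7])cccc[nH:4]1>>O=S(=O)(N1[C@@H]([C@@H](CCCN/C(=N/[H])N)C1=O)[C@@]([OH:10])(OCC(F)(F)F)[NH:2]CCC)c1ccc(cc1)-c1ccccc1.[c:8]1([OH:7])[n:4]cccc1`. Two bonds have to form, O10-H4 and H2-O7, and two have to break, N2-H2 and N4-H4. Watch the two hydrogens. In the reactants H2 is bonded to N2 and H4 to N4; in the products the former H4 is bonded to O10 and the former H2 to O7. In kind, the step is a proton relay by way of 2-pyridone which converts a zwitterionic tetrahedral adduct into the neutral one.

What stands on the reacting atoms? In the substrate O10 carries the negative charge and N2 the positive one, and both are bonded to the same carbon. That carbon also bears a trifluoroethoxy group and a ring carbon, and N2 bears a propyl group. The ring has four members and carries a sulfonyl group on its nitrogen. In the pyridone, O7 is doubly bonded to C8, and C8 is bonded to N4. One small molecule thus holds both the atom that gives up a hydrogen and the atom that takes one.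

Now the transition state. How long are the four bonds, and which hydrogen lies closer to its new oxygen? The saddle point shows O10-H4 at 1.14 Å and H2-O7 at 1.42 Å and N2-H2 at 1.13 Å and N4-H4 at 1.37 Å at the saddle.

For the next question, note that GFN2-xTB gave the Wiberg bond orders. What bond orders do the four bonds have there? Around the substrate you find an O10-H4 bond order of 0.52 in the transition state beside an N2-H2 bond order of 0.64. On the pyridone you find an H2-O7 bond order of 0.24 beside an N4-H4 bond order of 0.35. And O7-C8, drawn double in the pyridone? That carbon-oxygen bond comes out with an O7-C8 bond order of 1.37.

How high does the barrier lie, then? Barriers count from the reactant-side minimum, as gas-phase free energy (low modes treated after Grimme, 1 atm and 298 K), unless noted; in that minimum the molecules form one complex. OrbMol v2 (a neural network potential) supplied both geometries and energies. For this relay the calculation shows a barrier that comes to 1.7 kcal/mol. And where does the step end? In the calculation it comes out with a -1.2 kcal/mol reaction energy between the path's two minima, where the products stay together as one complex. The path began from a single starting conformer. The potential approximates ωB97M-V with def2-TZVPD. The energy of the saddle point was lowered by three tenths of a kcal/mol, to agree with DFT on steps of this kind.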